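`C[c:6]1o[o:7][c:2](=[O:8])[c:5]1O`

Four atoms carry the change: C6, C5, C2 and O7, and at the saddle point these reacting atoms form a ring of four. The step is `C[c:6]1o[o:7][c:2](=[O:8])[c:5]1O>>C[C:6]1([C:5](O)=[C:2]=[O:8])O[O:7]1`.

What does the starting structure `C[c:6]1o[o:7][c:2](=[O:8])[c:5]1O` look like? It is a five-membered ring. O7 is bonded to C2 and to a second ring oxygen, which in turn is bonded to C6. C6 bears a methyl group, C5 bears a hydroxyl group, and C2 bears the carbonyl oxygen O8.

Which bonds must change to reach `C[C:6]1([C:5](O)=[C:2]=[O:8])O[O:7]1`? C2-O7 breaks and C6-O7 forms. O7 keeps its bond to the other oxygen, so the product holds a three-membered ring made of C6 and the two oxygens. As drawn, C5-C6 drops to a single bond and C2-C5 rises to a double bond. C2 is then left outside any ring, doubly bonded to C5 on one side and to O8 on the other.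

Where do the geometries come from? The saddle point and the minima on both sides of it were optimised at B3LYP-D3(BJ)/def2-SVP in the gas phase; the other levels are single points on those structures. For everything below, unless something else is named, an energy here is an electronic energy at B3LYP-D3(BJ)/def2-SVP in the gas phase, and a barrier is counted from the minimum at the reactant end of the path.

How high is the climb at the level of the geometries, and where does the path end? For the climb the calculation finds a 75.6 kcal/mol barrier in electronic energy above the minimum at the reactant end of the path at B3LYP-D3(BJ)/def2-SVP in the gas phase. The two ends of the path are separated by a reaction energy of 51.8 kcal/mol in electronic energy between the minima at the two ends of the path at B3LYP-D3(BJ)/def2-SVP in the gas phase.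

What does the next level give on the same structures? The single points yield a 79.0 kcal/mol barrier in electronic energy above the minimum at the reactant end of the path at M06-2X/def2-TZVP//B3LYP-D3(BJ)/def2-SVP in the gas phase. Beside it stands a reaction energy of 47.6 kcal/mol in electronic energy between the minima at the two ends of the path at M06-2X/def2-TZVP//B3LYP-D3(BJ)/def2-SVP in the gas phase. As for the shift, in electronic energy in the gas phase, the change from B3LYP-D3(BJ)/def2-SVP to M06-2X/def2-TZVP//B3LYP-D3(BJ)/def2-SVP raises the barrier, counted from the minimum at the reactant end of the path, by 3.3 kcal/mol.

And the third level? Here the computed values are a 75.5 kcal/mol barrier in electronic energy above the minimum at the reactant end of the path at ωB97M-V/def2-TZVP//B3LYP-D3(BJ)/def2-SVP in the gas phase and a reaction energy of 48.3 kcal/mol in electronic energy between the minima at the two ends of the path at ωB97M-V/def2-TZVP//B3LYP-D3(BJ)/def2-SVP in the gas phase. Against the level of the geometries, in electronic energy in the gas phase, the change from B3LYP-D3(BJ)/def2-SVP to ωB97M-V/def2-TZVP//B3LYP-D3(BJ)/def2-SVP moves the barrier, counted from the minimum at the reactant end of the path, by 0.1 kcal/mol, which counts as about the same.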